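For the loss of dihydrogen from the aldehyde in `C[C@H]1C[C@H:9]1[CH:7]=O>>C[C@H]1C[C:9]1=[C:7]=O.[H][H]`, how high is the barrier above the reactant, and how long are H9-H7, C9-H9 and C7-H7 at the transition state? Give the answer in the following convention. The data set of Grambow, Pattanaik and Green gives the saddle point and the energies at B97-D3/def2-mSVP: electronic energies with zero-point energy in the gas phase, each side as the set optimised it, the molecules of a side together as one complex. Ours, at B3LYP-D3(BJ)/def2-SVP on the set's geometries, are the bond orders (Wiberg, IAO basis), the IAO charges and any energy named at that level. The set checked that the motion of the imaginary mode fits the bonds that change, and it reports no path followed down from the saddle point.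

Read the structures as drawn. The reactant `C[C@H]1C[C@H:9]1[CH:7]=O` is a cyclopropane that bears a methyl group on one ring carbon and an aldehyde group on the neighbouring ring carbon, C9. C9 carries H9, and the carbonyl carbon C7 carries H7. On the product side stand `C[C@H]1C[C:9]1=[C:7]=O` and `[H][H]`. Both hydrogens have left their carbons, so C9-H9 breaks and C7-H7 breaks, while H9-H7 forms. C9-C7 is drawn single in the reactant and rises to a double bond in the product. The four reacting atoms H9, C9, C7 and H7 form a ring of four atoms at the transition state.

What are the three distances in that ring? The reference values are a C9-H9 distance of 1.09 Å in the reactant and a C7-H7 distance of 1.12 Å, and the new bond shows an H9-H7 distance of 0.75 Å in the products' complex. The optimised saddle point has H9-H7 at 1.02 Å and C9-H9 at 1.61 Å and C7-H7 at 1.42 Å at the transition state.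

Which of the two breaking bonds has come further? In bond orders, C9-H9 has made 68% of its change in bond order, and C7-H7 has made 50% of its change in bond order. For the new bond, H9-H7 has made 34% of its change in bond order. What has become of the carbon-carbon bond between them? The calculation finds a bond order of 1.36 for C9-C7.

Where does the saddle point stand between the two sides? By the average, the three forming and breaking bonds have made 51% of their change in bond order on average, and the saddle point is central.

How high is the climb? For this step the computed result is a barrier above the reactant that comes to 79.0 kcal/mol. What does the other side look like in energy? The products give a reaction energy that comes to 28.9 kcal/mol. The way back has a reverse barrier above the products' complex that comes to 50.1 kcal/mol.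

In short: a barrier of 79.0 kcal/mol above the reactant at B97-D3/def2-mSVP; H9-H7 at 1.02 Å and C9-H9 at 1.61 Å and C7-H7 at 1.42 Å at the transition state.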